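At the reactant end of the path I have two molecules in front of me, `CC(C)=[N+]=[N-]` and `CC#CC(F)(F)F`, and the job is to get from them to `CC1=C(C(F)(F)F)C(C)(C)N=N1`. With the reacting atoms numbered, the whole step reads `C[C:4](C)=[N+:7]=[N-:6].C[C:9]#[C:5]C(F)(F)F>>C[C:4]1(C)[N:7]=[N:6][C:9](C)=[C:5]1C(F)(F)F`. The step drawn here, read from left to right, is a 1,3-dipolar cycloaddition of a diazo compound to an alkyne.

Take the diazo compound. C4 carries two methyl groups and a double bond to N7, N7 carries the positive charge, and N6 at the tip carries the negative charge. Now the alkyne. C9 carries a methyl group, C5 carries the trifluoromethyl group, and a triple bond joins the two carbons.

Two bonds form, C4-C5 and N6-C9. Each new bond joins an end of one molecule to an end of the other: C4 goes to the carbon bearing the trifluoromethyl group, N6 to the carbon bearing the methyl group. C4-N7 drops to a single bond. C5-C9 is triple on the left of the arrow and double on the right. Neither nitrogen carries a formal charge on the right. The product holds a ring of five atoms. The ring takes three atoms from the diazo compound, C4, N7 and N6, and two from the alkyne, C9 and C5. Both methyl groups stay on C4.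

The drawing fixes which atoms end up joined. Energies and the place of the transition state have to come from the calculation. The bond orders are of Wiberg's kind, in the IAO basis.

Where along the way does the transition state lie? 35% of the stretch of the path in which the bonds change lies before the transition state. And how far have the bond changes come at that point? Judged by how far the bond changes have come at the transition state, 24% on average (under 40% early, over 60% late), the transition state is early; the per cent of the stretch says where it lies on the way, which is another measure. Along the path the bonds change in one stage.

For the energies, what follows is electronic energy at B3LYP-D3(BJ)/def2-SVP in the gas phase, with each barrier counted from the complex of the two partners, wherever nothing else is named. How high is the transition state? The calculation gives a 12.1 kcal/mol barrier at B3LYP-D3(BJ)/def2-SVP in the gas phase, in electronic energy, above the complex of the two partners, beside a 13.3 kcal/mol barrier at ωB97M-V/def2-TZVP//B3LYP-D3(BJ)/def2-SVP in the gas phase, in electronic energy, above the complex of the two partners.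

Beyond the barrier, the atoms to watch are C4 with C5 and N6 with C9. 51% of the way along the stretch of the path in which the bonds change, the electronic energy at B3LYP-D3(BJ)/def2-SVP in the gas phase lies 8.3 kcal/mol above the complex of the two partners; C4-C5 measures 2.15 Å (bond order 0.47), N6-C9 measures 2.11 Å (0.44).

I check C4-C5 and N6-C9 once again. 99% of the way along that stretch, the energy lies at -38.7 kcal/mol; C4-C5 measures 1.62 Å (bond order 0.94), N6-C9 measures 1.53 Å (0.99).

Mind you, the point at 99% of that stretch is not the path's end: its energy stands 13.7 kcal/mol above the minimum at the product end of the path. In the calculation the step has a -52.4 kcal/mol reaction energy at B3LYP-D3(BJ)/def2-SVP in the gas phase, in electronic energy, between the minima at the two ends of the path.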